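Let's start with the bonds that have to change, and keep the reaction as drawn in front of you: `CC/[N:4]=[C:1](\C)[CH-:8][N+:7]#[C:2]c1ccc(Br)cc1>>CC[n:4]1[c:1](C)[cH:8][n:7][c:2]1-c1ccc(Br)cc1`. One new bond has to be made, C2-N4, between the carbon that carries the bromophenyl ring and the nitrogen that carries the ethyl group. What else changes in the drawing? C1-N4 drops to a single bond. C8-C1 rises to a double bond. C2-N7 starts out drawn as a triple bond and ends up as a ring bond of the product. Count round the ring on the right and you reach five atoms. The step drawn here, read from left to right, is a ring closure of a C-imidoyl nitrile ylide to an imidazole.

Now the questions for today. How high is the barrier of this step, and what exactly do you mean when you quote that number? Does it move when you change the kind of energy? Does it move when you change the level of theory? You need a convention to begin with: energies are given in electronic energy at ωB97M-V/def2-TZVP//B3LYP-D3(BJ)/def2-SVP in the gas phase and a barrier is counted from the reactant at its lowest located minimum, unless something else is named. On that footing the calculation gives a barrier that comes to 2.9 kcal/mol above the reactant at its lowest located minimum, in electronic energy at ωB97M-V/def2-TZVP//B3LYP-D3(BJ)/def2-SVP in the gas phase.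

Now walk up the ladder of energies, one kind at a time. What about the zero-point energy? With it you have a barrier that comes to 2.8 kcal/mol above the reactant at its lowest located minimum, in electronic energy with zero-point energy at ωB97M-V/def2-TZVP//B3LYP-D3(BJ)/def2-SVP in the gas phase. The enthalpy of activation is the enthalpy difference between the saddle point and the reactant: electronic energy plus the zero-point and thermal terms plus the pressure-volume term. For this step you get a barrier that comes to 2.4 kcal/mol above the reactant at its lowest located minimum, in enthalpy at ωB97M-V/def2-TZVP//B3LYP-D3(BJ)/def2-SVP in the gas phase. You can also ask the same question at the level of the geometries. At B3LYP-D3(BJ)/def2-SVP in the gas phase, enthalpy in place of electronic energy moves the barrier, counted from the reactant at its lowest located minimum, by 0.5 kcal/mol: the two values count as about the same.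

And free energy? In the harmonic treatment you find a barrier that comes to 3.0 kcal/mol above the reactant at its lowest located minimum, in free energy (harmonic, 1 atm) at ωB97M-V/def2-TZVP//B3LYP-D3(BJ)/def2-SVP in the gas phase. Change the standard state and you have a barrier that comes to 3.0 kcal/mol above the reactant at its lowest located minimum, in free energy (harmonic, 1 M) at ωB97M-V/def2-TZVP//B3LYP-D3(BJ)/def2-SVP in the gas phase. Treat the low modes differently and you arrive at a barrier that comes to 3.1 kcal/mol above the reactant at its lowest located minimum, in free energy (low modes after Grimme, 1 atm) at ωB97M-V/def2-TZVP//B3LYP-D3(BJ)/def2-SVP in the gas phase. Change the standard state once again and the calculation has a barrier that comes to 3.1 kcal/mol above the reactant at its lowest located minimum, in free energy (low modes after Grimme, 1 M) at ωB97M-V/def2-TZVP//B3LYP-D3(BJ)/def2-SVP in the gas phase.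

Now hold the structures still and swap the level of theory. What does each level make of the same saddle point? One set of structures, the saddle point and the minima on both sides as optimised at B3LYP-D3(BJ)/def2-SVP, gives a barrier in electronic energy above the reactant at its lowest located minimum in the gas phase of 1.8 kcal/mol at B3LYP-D3(BJ)/def2-SVP, 2.7 kcal/mol at B3LYP/6-31G(d), 2.7 kcal/mol at ωB97X-D/def2-TZVP and 2.9 kcal/mol at ωB97M-V/def2-TZVP. How do they stand against the level that made the geometries? Set against B3LYP-D3(BJ)/def2-SVP, B3LYP/6-31G(d)//B3LYP-D3(BJ)/def2-SVP moves the barrier, counted from the reactant at its lowest located minimum, by 0.9 kcal/mol: the two values count as about the same; both barriers are in electronic energy in the gas phase. Then the second comparison: set against B3LYP-D3(BJ)/def2-SVP, ωB97X-D/def2-TZVP//B3LYP-D3(BJ)/def2-SVP moves the barrier, counted from the reactant at its lowest located minimum, by 0.9 kcal/mol: the two values count as about the same; both barriers are in electronic energy in the gas phase.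

Where does the step lead? The step has a -66.7 kcal/mol reaction energy between the minima at the two ends of the path, in electronic energy at ωB97M-V/def2-TZVP//B3LYP-D3(BJ)/def2-SVP in the gas phase. The same path shows a -60.5 kcal/mol reaction energy between the minima at the two ends of the path, in electronic energy at B3LYP-D3(BJ)/def2-SVP in the gas phase.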